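`COc1cccc(/[CH:4]=[CH:1]\[CH2:2][N:9]=[N+:8]=[N-:6])c1`

A meta-methoxyphenyl ring sits on C4 and an azide group sits on C2 in the reaction `COc1cccc(/[CH:4]=[CH:1]\[CH2:2][N:9]=[N+:8]=[N-:6])c1>>COc1cccc([C@H:4]([CH:1]=[CH2:2])[N:6]=[N+:8]=[N-:9])c1`. As drawn, from left to right, this step is a [3,3]-sigmatropic shift of an allylic azide (Winstein rearrangement).

What is the reactant? C4 bears the aryl ring and one hydrogen, and a cis double bond joins it to C1. C1 bears one hydrogen and is bonded to the methylene carbon C2. C2 holds the azide through N9; the azide chain runs N9, N8, N6, and N6 is its free end.

Which bonds change? N6-C4 forms, between the free end of the azide and the carbon that bears the aryl ring. N9-C2 breaks. C1-C4 drops to a single bond, and C2-C1 rises to a double bond.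

What is new in the product? C4 now bears the aryl ring, one hydrogen, the azide through N6 and a vinyl group with C2 as its terminal methylene, and C4 is a stereocentre. N9 is now the free end of the azide.

Geometries from B3LYP-D3(BJ)/def2-SVP; on them electronic energies in the gas phase, barriers from the reactant at its lowest located minimum. The barrier of this step: 26.9 kcal/mol at B3LYP-D3(BJ)/def2-SVP; 29.0 kcal/mol at ωB97M-V/def2-TZVP; the move, +2.1 kcal/mol. For that change the class's median is +2.5 kcal/mol over 71 steps computed alike; eight of ten lie between +2.1 kcal/mol and +3.3 kcal/mol; this step lies at the lower edge of that span. Take the barrier at B3LYP-D3(BJ)/def2-SVP of a next step computed alike and add the median of its class; the barrier at ωB97M-V/def2-TZVP should lie within 0.8 kcal/mol of that: it held in eight of ten or more of these steps. With nothing added this step's barriers at B3LYP-D3(BJ)/def2-SVP and at ωB97M-V/def2-TZVP lie 2.1 kcal/mol apart; the class's median added gives a sum of 29.4 kcal/mol, 0.4 kcal/mol away: within the allowance. The 71 steps counted do not include this step.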